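`C[O:9][C@@:6](C)(O)/[N:8]=[C:4](/C)O`

Question: for the shift of the methoxy oxygen O9 from C6 to C4 in `C[O:9][C@@:6](C)(O)/[N:8]=[C:4](/C)O`, how high is the barrier, how long are the two changing carbon-oxygen bonds at the transition state, and where on the path does that transition state lie?

The forecaster could see the drawn structures, the list of bonds that change, and the level and medium at which an answer was wanted. It could see no energy, no length and no bond order from the calculation. What the drawings show is this. C6 is a tetrahedral carbon that carries a methyl group, a hydroxyl group, the methoxy oxygen O9 and the nitrogen N8. C4 is joined to N8 by a double bond and carries a methyl group and a hydroxyl group. In the step, written `C[O:9][C@@:6](C)(O)/[N:8]=[C:4](/C)O>>C[O:9][C@:4](C)(O)/[N:8]=[C:6](/C)O`, C6-O9 breaks and C4-O9 forms. In the drawings C4-N8 drops to a single bond and C6-N8 rises to a double bond. The reacting atoms C6, N8, C4 and O9 form a ring of four atoms at the transition state.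

The forecaster reasoned that the two carbons merely exchange their roles, so that reactant and product should be the same molecule. From this it expected a symmetric saddle point, with O9 bridging the two carbons at equal distance. The forecaster concluded that such a transition state would lie at the midpoint of the path. For the lengths, the forecaster thought that each partial bond to O9 would be stretched beyond a normal single bond but would still be some way from broken. For the energy, the forecaster argued that the lone pairs on O9 could engage both carbons at once, and that the hydroxyl groups would support a partly ionic bridge. Against this, it reasoned that the four-membered arrangement would be costly and that O9 would have to reach across N8.

Now the calculation, starting with the geometry. On the side of the bond that is made, the optimised saddle point has C4-O9 at 2.05 Å at the transition state, against C4-O9 at 1.39 Å at the product end of the path. The blind forecast of 1.95 Å for C4-O9 at the transition state was 0.10 Å too short, which counts as a hit. On the side of the bond that is given up, the path starts with C6-O9 at 1.42 Å at the reactant end of the path, and the saddle point shows C6-O9 at 2.05 Å at the transition state. For this second distance, the forecast of 1.95 Å for C6-O9 was 0.10 Å too short, which counts as a hit.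

The next question is how high the saddle point stands. A convention is needed here: unless something else is named, an energy here is an electronic energy at M06-2X/def2-TZVP on geometries from B3LYP-D3(BJ)/def2-SVP in the gas phase, and a barrier is counted from the minimum at the reactant end of the path. The climb comes out as a barrier of 52.7 kcal/mol in electronic energy above the minimum at the reactant end of the path at M06-2X/def2-TZVP//B3LYP-D3(BJ)/def2-SVP in the gas phase. Set against that number, the blind forecast of 31.0 kcal/mol for the barrier in electronic energy above the minimum at the reactant end of the path at M06-2X/def2-TZVP//B3LYP-D3(BJ)/def2-SVP in the gas phase was 21.7 kcal/mol too low. The two ends of the path are linked by a reaction energy in electronic energy between the minima at the two ends of the path at M06-2X/def2-TZVP//B3LYP-D3(BJ)/def2-SVP in the gas phase that comes to -8.7 kcal/mol.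

What remains is how far the bonds have come at the saddle point. A word on terms: by bond order is meant the Wiberg bond order in the IAO basis, by charge the IAO charge, at B3LYP-D3(BJ)/def2-SVP. The calculation finds C4-O9 with a bond order of 0.32 at the transition state and C6-O9 with a bond order of 0.33. Counted as progress, C4-O9 has covered 31% of the way to its product bond order, while C6-O9 has covered 65% of the way to its product bond order. For the pair, the two forming and breaking bonds have made 48% of their change in bond order on average. As to the place of the saddle point on the path, the blind forecast that the transition state would be central holds: the saddle point is central.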